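`C[Si](C)(C)C[C@:4]1(C)[CH:3]=[CH:7][O:9]1`

The bonds to be made and broken run among four labelled atoms, O9, C4, C3 and C7, in `C[Si](C)(C)C[C@:4]1(C)[CH:3]=[CH:7][O:9]1>>C[Si](C)(C)C/[C:4](C)=[CH:3]/[CH:7]=[O:9]`. As drawn, from left to right, this step is a four-electron ring opening of a 2H-oxete. The reactant is a four-membered ring made up of C4, C3, C7 and O9. O9 is the ring oxygen, joined to C4 and to C7 by single bonds. C3 and C7 share the one carbon-carbon double bond of the ring, and each of them carries one hydrogen. C4 is the saturated ring carbon and the one stereocentre of the molecule: besides C3 and O9, it carries a methyl group and a trimethylsilylmethyl group. In that group, a methylene carbon links C4 to a silicon atom that bears three methyl groups. The one change of connectivity is at O9-C4: this bond breaks, and the ring opens. The four atoms stay linked as a chain, C4 to C3 to C7 to O9, and the remaining changes are changes of order along it. O9-C7 rises to a double bond, C3-C4 rises to a double bond, and C7-C3 drops to a single bond. Reactant and product are isomers, and every bond to silicon, to the methyl groups and to the hydrogens stands in both structures. The product is an open-chain unsaturated aldehyde, with O9 as its carbonyl oxygen on C7. C4 now carries its methyl and trimethylsilylmethyl groups on a new double bond to C3. As drawn, the trimethylsilylmethyl group and C7 stand on opposite sides of that double bond, and the methyl group stands on the side of C7. Counted from the reactant at its lowest located minimum: electronic energies, gas phase, geometries from B3LYP-D3(BJ)/def2-SVP throughout. 14.8 kcal/mol at B3LYP-D3(BJ)/def2-SVP, 18.2 kcal/mol at ωB97M-V/def2-TZVP: this step's barrier moves by +3.4 kcal/mol between the two. In its class, 206 steps computed alike, the same change comes to +3.3 kcal/mol in the median and to between +2.5 kcal/mol and +4.7 kcal/mol in eight of ten: this step lies inside that span. A next step of this class computed alike: its barrier at B3LYP-D3(BJ)/def2-SVP plus the class's median, give or take 1.4 kcal/mol, is what to expect at ωB97M-V/def2-TZVP: it held in eight of ten or more of these steps. For this step too the sum came within the allowance: 18.1 kcal/mol, 0.1 kcal/mol from its barrier at ωB97M-V/def2-TZVP.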